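The forecaster thought at once of the two opposite charges in the substrate. The step as drawn is `O(/N=C(/c1nc(sc1)N)C(=O)N[C@H]1CN2CC=C([C@@:2]([O-:11])(OCC(F)(F)F)[NH+:6]3CCCC3)N2C1=O)C.c1ccc[nH:8][c:4]1=[O:10]>>C1N2N(C(=CC2)[C@:2]([N:6]2CCCC2)(OCC(F)(F)F)[OH:11])C(=O)[C@H]1NC(/C(=N\OC)c1nc(N)sc1)=O.[c:4]1([n:8]cccc1)[OH:10]`. In the substrate, C2 carries the anionic oxygen O11, the trifluoroethoxy group and the nitrogen N6 of a five-membered ring, and N6 is protonated and bears H6. In the pyridone, H8 sits on the ring nitrogen N8, and O10 is the carbonyl oxygen on C4. Two bonds form, O11-H8 and H6-O10, and two break, N6-H6 and N8-H8. The step is a proton relay through 2-pyridone that turns a zwitterionic tetrahedral adduct into the neutral form.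

The forecaster reasoned that the separated charges should be poorly stabilised. It argued that neutralising them should be strongly downhill. Both protons were expected to shift within one saddle point. The forecaster judged the alkoxide to be the strongest driving partner, and it expected the transfer of H8 to come first. It reasoned that O10 should become basic only once N8 had lost its proton. The forecaster pictured a transition state with N8-H8 clearly stretched and with H6 nearer to N6 than to O10. The forecaster assumed that the cost should lie mainly in reorganising the ring that holds both protons, and that it should include the loss of some contacts within that ring.

Both geometries and energies were taken from a neural network potential, OrbMol v2. The measure is gas-phase electronic energy, from the minimum on the reactant side, if nothing else is said; at the start of the path the molecules form one complex. The climb to the saddle point comes out as a 5.0 kcal/mol barrier. The blind guess of 3.0 kcal/mol for the barrier turned out 2.0 kcal/mol too low. For the step as a whole, the calculation shows a -1.5 kcal/mol reaction energy, from start to end of the path, the products lying together as one complex. At this level, and measured from complex to complex, the step is less downhill than the forecaster expected. The barrier comes from one initial conformer.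

Now the geometry, beginning on the pyridone. For the proton on N8, the optimised structures give N8-H8 measuring 1.05 Å at the start of the path and N8-H8 at 1.34 Å at the transition state. The guess of 1.30 Å for N8-H8 proved 0.04 Å too short. The same proton meets the oxygen of the substrate with O11-H8 measuring 1.17 Å at the saddle point and O11-H8 at 0.98 Å at the path's product end. The Wiberg bond orders were computed with GFN2-xTB. The two bonds to H8 carry an N8-H8 bond order of 0.38 at the saddle point and an O11-H8 bond order of 0.48. Two carbon-oxygen bonds beside these protons show a C2-O11 bond order of 1.13 and an O10-C4 bond order of 1.33.

The other proton remains to be examined. On the ammonium side, the structures have N6-H6 at 1.04 Å at the path's reactant end and N6-H6 at 1.10 Å at the transition state. N8-H8 at the saddle point, 1.34 Å, is longer than N6-H6, 1.10 Å. The two bonds to H6 carry an N6-H6 bond order of 0.69 at the transition state and an H6-O10 bond order of 0.20. Finally, the contact between this proton and the oxygen of the pyridone appears with H6-O10 of length 1.49 Å at the saddle and H6-O10 at 1.01 Å at the product end of the path. The blind forecast of 1.45 Å for H6-O10 at the transition state proved 0.04 Å too short. The potential approximates ωB97M-V in def2-TZVPD. To agree with DFT on similar steps, the energy of the saddle point was lowered by three tenths of a kcal/mol.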